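`CC(C)O[c:4]1[n:5][n:1][cH:9][n:8][n:3]1.C[C:11]#[CH:2]>>CC(C)O[C@@:4]12[N:5]=[N:1][C@@H:9]([N:8]=[N:3]1)[C:11](C)=[CH:2]2`

`Br[c:4]1[n:5][n:1][cH:9][n:8][n:3]1.C[C:11]#[CH:2]>>C[C:11]1=[CH:2][C@:4]2(Br)[N:5]=[N:1][C@H:9]1[N:8]=[N:3]2`

The two reactions shown share their class: either one, taken from left to right as drawn, is a Diels-Alder reaction of an azine with an alkyne.

Same in both the isopropoxy member and the bromo member: the left-hand side holds two molecules, a six-membered ring running C4, N5, N1, C9, N8, N3, with a hydrogen on C9, and the alkyne C2-C11, with a methyl group on C11 and a hydrogen on C2. The right-hand side of each is one bicyclic molecule: C4 and C9 are bridgeheads, joined by three two-atom bridges, N5-N1, N3-N8 and C2-C11. Two bonds are new there: C4-C2 forms, and C9-C11 forms. No pair of atoms loses its bond; among the old bonds the change is one of order. In the ring, C4-N3, C4-N5, N8-C9 and N1-C9 each drops to a single bond, N3-N8 and N5-N1 each rises to a double bond, and the triple bond C2-C11 is a double bond on the right-hand side. The one changed group is the substituent on C4: the isopropoxy member carries an isopropoxy group, bound through its oxygen, and the bromo member a bromine atom. On both sides that group stands directly on C4, an atom whose bonds change: a ring atom on the left, a bridgehead on the right.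

Both reaction energies are defined alike: the difference between the separate, relaxed molecules of the two sides, with the left-hand side subtracted; neither the level nor the medium changes: each number is a reaction energy at B3LYP-D3(BJ)/def2-SVP in the gas phase; two reaction energies within 1.0 kcal/mol of each other are too close to call; otherwise the more negative one is named as the lower; the four numbers rest on the structures optimised at B3LYP-D3(BJ)/def2-SVP, on which the harmonic frequencies are computed at the same level; the conditions behind a free energy are an ideal gas at 1 atm for each molecule, and 298.15 K; a product that is one molecule has less free motion than the two reactants had, and only the free energy counts that loss of entropy.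

The isopropoxy member has a reaction energy of -34.5 kcal/mol in electronic energy, the bromo member one of -39.5 kcal/mol, so that the bromo member lies 5.0 kcal/mol lower.

In free energy the isopropoxy member shows a reaction energy of -19.0 kcal/mol, the bromo member one of -23.7 kcal/mol; the two differ by 4.7 kcal/mol, with the bromo member the lower.

Run the bromo member's reaction forwards and the isopropoxy member's backwards, on paper: the energy of that exchange is the bromo member's reaction energy less the isopropoxy member's.

As the kind of energy changes, the isopropoxy member's reaction energy shifts by +15.5 kcal/mol, the bromo member's by +15.8 kcal/mol: the difference goes from -5.0 kcal/mol to -4.7 kcal/mol, a change of 0.3 kcal/mol.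

For this class the count runs over 100 pairs, which draw on 84 reactions: signs aside, the median is 16.9 kcal/mol for a reaction energy's shift and 1.0 kcal/mol for a difference's change, and 1.6 kcal/mol bounds the change in eight pairs out of ten; a lower member can be named in electronic energy in 82 pairs: in free energy the same member is lower in 77, the other in none, and the call is too close in 5; this pair was itself counted for the class.

In the case of one more pair from this class, the difference in electronic energy serves as the estimate in free energy, to within 1.6 kcal/mol eight times out of ten; the ranking is kept in 77 of 82 ranked pairs; for a single reaction energy the median shift is 16.9 kcal/mol: at least twice a difference's 1.0 kcal/mol; agreement between the two settings is counted; the accuracy of the harmonic treatment is a separate matter.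

The rule, applied to this pair, misses by 0.3 kcal/mol, within the 1.6 kcal/mol allowed; the bromo member stays the lower member, in electronic energy and in free energy.

How often such an estimate holds was counted on some computed cases of the class; for further cases it may hold less often.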